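How close can somebody come to the barrier and bond lengths of this step by looking at the structures alone? The calculation used OrbMol v2, a neural network potential.

Let us take that slowly. The forecaster could see the structures, the bonds that change, the level and the medium. It could see no number from the calculation. Here the substrate meets the allyl bromide: `C[N:6]1CCc2cc(OCCC3CCCCC3)ccc2C1.C=C[CH2:7][Br:8]>>C=C[CH2:7][N@@+:6]1(C)CCc2cc(OCCC3CCCCC3)ccc2C1.[Br-:8]`. As drawn, the step is an SN2 attack on an alkyl halide by a tertiary amine. On the left, N6 carries a methyl group and two ring carbons, and C7 carries Br8 beside a carbon-carbon double bond. On the right, N6 carries four carbon groups and a positive charge, and Br8 stands alone as bromide. So N6-C7 forms and C7-Br8 breaks.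

Now follow the forecaster. The forecaster reasoned that two neutral partners would become an ion pair here. The forecaster thought that separating the charges would have to be paid for by attraction within that pair, and that this would push the barrier up. Three features should pull it down again. The ring on N6 should tie back two of its substituents. The double bond beside C7 should stabilise the reacting centre. Bromide should be a good leaving group. The forecaster assumed that free energy corrections would add only a little. The forecaster expected C7-Br8 to be substantially stretched at the transition state. The forecaster expected N6-C7 to be fairly developed there, though longer than a finished bond. The forecaster concluded with one figure for the barrier and one for each of these lengths.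

Now we can turn to the calculation. For the energies, gas-phase free energy (Grimme, 1 atm) is meant, and barriers count from the complex of the two partners, save where noted. For this step the calculation gives a barrier of 30.0 kcal/mol. Only one starting conformer was followed. The blind forecast of 16.0 kcal/mol for the barrier was 14.0 kcal/mol too low.

How far have the two bonds changed at the saddle point? Charges and Wiberg bond orders are those of GFN2-xTB. The transition state shows an N6-C7 bond order of 0.36 at the transition state and a C7-Br8 bond order of 0.43.

Let us look at the lengths, one bond at a time. For the breaking bond, the calculation has a C7-Br8 distance of 1.96 Å at the reactant end of the path, and the saddle point has a C7-Br8 distance of 2.57 Å at the transition state. The forecast of 2.48 Å for C7-Br8 was 0.09 Å too short, which counts as a hit.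

Then comes the new bond. The computed structures show an N6-C7 distance of 1.52 Å at the product end of the path, and the saddle point has an N6-C7 distance of 1.97 Å at the transition state. The forecast of 2.12 Å for N6-C7 was 0.15 Å too long, which counts as a hit. The potential learned from ωB97M-V/def2-TZVPD.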